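What did the forecaster think on seeing `O=[CH:1][CH:6]1[CH2:5][CH2:3]1` beside `O=[CH:1][CH2:5][CH:6]=[CH2:3]`? The forecaster pictured the formyl carbon as a bridge over one edge of the ring. It reasoned that this carbon would be bound to both ring carbons only weakly while the ring was opening. You can check the bookkeeping on the drawings yourself. In the reactant C1 is bonded to C6, and C6, C5 and C3 make up a three-membered ring. In the product C1 is bonded to C5. Between the two drawings C5-C1 forms, C6-C1 breaks and C5-C3 breaks, and C6-C3 rises to a double bond.

How did the forecaster get from there to a barrier? The forecaster argued that a carbon shifting over a carbon-carbon bond should have poor orbital overlap. It reasoned that the carbonyl oxygen could take up some of the burden of the partly detached carbon, and that the developing three-carbon fragment would be stabilised as well. The forecaster thought that the opening of the ring should give something back too. Even so, it reasoned that two sigma bonds would be weakened at once with only partial repayment from the new bond and the emerging double bond, so it expected a costly step and named a figure for it.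

And the geometry? The forecaster expected a roughly even bridge, with the breaking bond to C1 a little shorter than the forming one. It guessed stretched values for both. On the look of the transition state, the forecaster reasoned that the product should be only moderately more stable than the reactant, so it expected bond making and bond breaking to be in balance and a central transition state.

The saddle point and the energies are the RGD1 data set's: electronic energies at B3LYP-D3/TZVP in the gas phase, each side as the set optimised it. The set assigned the saddle point to this reaction with a trained classifier and reports no path followed from it at a DFT level. Bond orders (Wiberg, IAO basis) and IAO charges are ours, at B3LYP-D3(BJ)/def2-SVP on the set's geometries.

Now look at the saddle point, where the reacting atoms form a ring of four atoms. Take the new bond to the formyl carbon. The optimised structure has a C5-C1 distance of 1.61 Å at the transition state. On that length, the forecast of 2.20 Å for C5-C1 came out 0.59 Å too long. What about the old bond from the formyl carbon to the ring? Here the geometry shows a C6-C1 distance of 1.55 Å. The forecast of 2.05 Å for C6-C1 came out 0.50 Å too long. The ring bond is the third one to ask about, and you find a C5-C3 distance of 2.20 Å.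

How much bonding sits in each of these contacts? The bond orders answer with a C5-C1 bond order of 0.77 and a C6-C1 bond order of 0.82. For the ring bond and its neighbour you get a C5-C3 bond order of 0.40 and a C6-C3 bond order of 1.41.

How high is the saddle point? The calculation gives a barrier above the reactant that comes to 76.3 kcal/mol. As to this height, the blind forecast of 55.0 kcal/mol for the barrier came out 21.3 kcal/mol too low. Between the two sides the computed balance is a -3.3 kcal/mol reaction energy. For the way back you have a reverse barrier above the product that comes to 79.6 kcal/mol.

How far has each bond come, counted as a share of its own change? At the formyl carbon: C5-C1 has made 78% of its change in bond order at the transition state, and C6-C1 has made 21% of its change in bond order. For the ring bond, C5-C3 has made 61% of its change in bond order. On these shares, bond making runs ahead of bond breaking, where the forecaster had expected a balance. On average the three forming and breaking bonds stand at 53% of their change in bond order. Where does that place the saddle point between the two sides? The blind forecast that the transition state would be central holds: this is a central transition state.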